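The step runs as `COc1cccc([C:2]#[N+:5][N-:7]/[C:1](OC)=[N:8]/C)c1>>COc1cccc(-[c:2]2[n:8](C)[c:1](OC)[n:7][n:5]2)c1`. On the left, C2 carries a meta-methoxyphenyl group and is joined to N5 by a triple bond. N5 bears a formal positive charge and its neighbour N7 a formal negative charge. N7 is bonded to C1, which carries a methoxy group and a double bond to N8. N8 in turn carries a methyl group. The open chain runs through C2, N5, N7, C1 and N8, with a carbon atom at one end and a nitrogen atom at the other. The step drawn here, read from left to right, is a ring closure of an N-imidoyl nitrile imine to a 4H-1,2,4-triazole. C2-N8 is the bond that forms, joining the two ends of that chain. The drawn product has a five-membered ring of three nitrogen atoms and two carbon atoms. The nitrogen atom with the methyl group stands between the two ring carbons, one of which keeps the aryl group and the other the methoxy group. Written with localised bonds, that ring has N7-C1 as a double bond and C1-N8 as a single bond, and C2-N5 is a double bond in place of the triple bond.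

The reaction can now be followed from the open chain to the ring. By bond order is meant the Wiberg bond order in the IAO basis, by charge the IAO charge. Here the level is B3LYP-D3(BJ)/def2-SVP in the gas phase, energies are told in electronic energy and a barrier is measured from the minimum at the reactant end of the path, save where something else is named. The path runs in one stage. Where does the transition state lie? The transition state comes at 18% of the stretch of the path in which the bonds change. How far has the bond change come there? Judged by how far the bond change has come at the transition state, 13% (under 40% early, over 60% late), the transition state is early; the per cent of the stretch says where it lies on the way, which is another measure. What barrier does the step face? The calculation gives a 5.6 kcal/mol barrier in electronic energy above the minimum at the reactant end of the path at B3LYP-D3(BJ)/def2-SVP in the gas phase. Beside it stands a 4.6 kcal/mol barrier in electronic energy above the minimum at the reactant end of the path at ωB97M-V/def2-TZVP//B3LYP-D3(BJ)/def2-SVP in the gas phase.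

The next atoms to look at are C2 and N8, the two ends of the new bond. At 24% of the stretch of the path in which the bonds change, the electronic energy at B3LYP-D3(BJ)/def2-SVP in the gas phase is 5.5 kcal/mol above the minimum at the reactant end of the path, with C2-N8 at 2.38 Å (bond order 0.23). At which point of the stretch does C2-N8 reach half of its change? C2-N8 reaches half of its change at 55% of the stretch of the path in which the bonds change. C2 and N8 are then looked at once more. At 97% of the stretch of the path in which the bonds change, the electronic energy at B3LYP-D3(BJ)/def2-SVP in the gas phase is 33.1 kcal/mol below the minimum at the reactant end of the path, with C2-N8 at 1.50 Å (bond order 1.07). The point at 97% of that stretch is not the path's end: its energy stands 16.4 kcal/mol above the minimum at the product end of the path. The step has a reaction energy that comes to -49.5 kcal/mol in electronic energy between the minima at the two ends of the path at B3LYP-D3(BJ)/def2-SVP in the gas phase. This step's reaction energy is better taken from ωB97M-V/def2-TZVP, which on the same geometries gives -57.3 kcal/mol.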